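`C[C@@:1]1([CH:5]=O)[CH:8]=[CH:2][CH:9]=[C:7]1Oc1ccccc1`

At the reactant end of the path stands a cyclopentadiene ring of five carbons, with a methyl group and a formyl group on its one saturated ring carbon and a phenoxy group on the ring carbon next door. The saturated carbon is C1 and the formyl carbon is C5. In the ring, C1 is joined to C8 and to C7. C7 carries the phenoxy oxygen, C7-C9 is drawn as a double bond, and so is C2-C8. Drawn in full, with the labels, the step is `C[C@@:1]1([CH:5]=O)[CH:8]=[CH:2][CH:9]=[C:7]1Oc1ccccc1>>C[C:1]1=[CH:8][CH:2]=[CH:9][C@:7]1(Oc1ccccc1)[CH:5]=O`.

As drawn, from left to right, this step is a [1,5]-sigmatropic shift of an acyl group around a cyclopentadiene ring.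

Follow the labels across the arrow. C5-C1 breaks and C5-C7 forms, and the formyl group moves from C1 to C7. C1-C8 rises to a double bond, and C9-C2 rises to a double bond. C7-C9 drops to a single bond, and C2-C8 drops to a single bond. On the right of the arrow C7 carries the phenoxy group and the formyl group, and C1 keeps its methyl group. The phenyl ring, its oxygen, and the oxygen and hydrogen on C5 stay as drawn.

The drawings leave the place of the transition state and its height open, and they give no lengths. For everything that comes, the level is B3LYP-D3(BJ)/def2-SVP in the gas phase and the energies are given in electronic energy, unless something else is named; a barrier is counted from the minimum at the reactant end of the path. By bond order is meant the Wiberg bond order in the IAO basis, by charge the IAO charge.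

Three atoms carry the move of the formyl group: C5, then C1, the carbon that loses it, and C7, the carbon that receives it. How long are C5-C7 and C5-C1 at the start of the stretch of changing bonds? 3% into the stretch of the path in which the bonds change, the electronic energy at B3LYP-D3(BJ)/def2-SVP in the gas phase stands at 4.7 kcal/mol above the minimum at the reactant end of the path; C5-C7 is 2.29 Å long (bond order 0.06), C5-C1 is 1.57 Å long (0.87).

Where does the transition state lie? The transition state comes at 57% of the stretch of the path in which the bonds change, and judged by how far the bond changes have come, the transition state is central.

How high is that transition state? The calculation gives a 23.8 kcal/mol barrier in electronic energy above the minimum at the reactant end of the path at B3LYP-D3(BJ)/def2-SVP in the gas phase, and beside it stands a 26.6 kcal/mol barrier in electronic energy above the minimum at the reactant end of the path at ωB97M-V/def2-TZVP//B3LYP-D3(BJ)/def2-SVP in the gas phase. The path has a single stage.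

The ring bonds C1-C8, C9-C2, C7-C9 and C2-C8 are drawn as changing too, but the atoms to look at next stay C5, C1 and C7.

What lengths and bond orders do C5-C7 and C5-C1 show beyond the transition state? 74% into the stretch of the path in which the bonds change, the electronic energy at B3LYP-D3(BJ)/def2-SVP in the gas phase stands at 18.3 kcal/mol above the minimum at the reactant end of the path; C5-C7 is 1.75 Å long (bond order 0.67), C5-C1 is 2.11 Å long (0.16).

The point at 74% of that stretch is not the path's end: its energy stands 13.5 kcal/mol above the minimum at the product end of the path. The step carries a reaction energy of 4.8 kcal/mol in electronic energy between the minima at the two ends of the path at B3LYP-D3(BJ)/def2-SVP in the gas phase.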